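Notes to self on the ketene plus aldehyde step. Read the drawing first. In `O=[C:6]=[CH:7]F` C7 bears the fluorine and one hydrogen, and its neighbour C6 bears a terminal oxygen on a double bond. In `CCC[CH:3]=[O:1]` C3 bears the propyl group and one hydrogen, and its neighbour is O1, the carbonyl oxygen. The drawn product `CCC[C@@H:3]1[C@H:7](F)[C:6](=O)[O:1]1` has a four-membered ring. Its ring atoms are O1, C3, C7 and C6. The fluorine stays on C7, the propyl group stays on C3, and the terminal oxygen stays on C6 as a carbonyl group. Nothing leaves: every atom of the two starting molecules ends up in the product. Two bonds form, C7-C3 and C6-O1. C7-C6 drops to a single bond, and C3-O1 drops to a single bond.

What should happen, going by the structures alone? The forecaster reasoned that the step would not behave like a balanced four-center process. It reasoned that C6 would be strongly electrophilic, and it thought the fluorine on C7 would add to that. The forecaster thought that O1 would be the obvious nucleophile with its lone pairs. The natural opening event would then be O1 reaching toward C6. The forecaster pictured oxocarbenium-like character building at C3 and enolate-like character on the ketene fragment. Only after that would C7 swing in toward C3 to close the ring. The forecaster concluded that there would be one transition state on a path running in two stages. It expected C6-O1 to be well along at that transition state and C7-C3 to be barely begun. It judged that this would make the transition state central. The forecaster argued that unstabilized charge separation would make this a hard step. It thought the fluorine and the propyl group would help.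

Now to the calculation. The level is B3LYP-D3(BJ)/def2-SVP in the gas phase and the energies are given in electronic energy, unless something else is named; a barrier is counted from the complex of the two partners. One more convention for these notes: by bond order is meant the Wiberg bond order in the IAO basis.

What do C7-C3 and C6-O1 look like near the top of the climb? At 25% of the stretch of the path in which the bonds change the electronic energy at B3LYP-D3(BJ)/def2-SVP in the gas phase is 14.8 kcal/mol above the complex of the two partners, with C7-C3 at 2.36 Å (bond order 0.25), C6-O1 at 1.83 Å (0.39). Where on the path does the saddle point sit? The transition state comes at 24% of the stretch of the path in which the bonds change. Turning to that location, the blind forecast that the transition state would be central does not hold: judged by how far the bond changes have come, the transition state is early.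

How high is the climb? The step comes with a barrier in electronic energy above the complex of the two partners at B3LYP-D3(BJ)/def2-SVP in the gas phase that comes to 14.8 kcal/mol. Set beside it is a barrier in electronic energy above the complex of the two partners at ωB97M-V/def2-TZVP//B3LYP-D3(BJ)/def2-SVP in the gas phase that comes to 16.5 kcal/mol. The height comes next: the blind forecast of 25.0 kcal/mol for the barrier in electronic energy above the complex of the two partners at B3LYP-D3(BJ)/def2-SVP in the gas phase came out 10.2 kcal/mol too high.

Now look at the two forming bonds one at a time. C6-O1 is half changed at 32% of the stretch of the path in which the bonds change. For the other new bond, C7-C3 is half changed at 39% of that stretch. Next, the shape of the path. The blind forecast that the path would run in two stages does not hold: the path runs in one stage. As for the sequence of the two new bonds, the forecast that C6-O1 would change before C7-C3 along the path has the numbers leaning in its favor: they put C6-O1 ahead, though not by enough on every measure for a firm call.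

Now the ring at the product end: what do its two new bonds look like there, and where does the energy stand? At 99% of the stretch of the path in which the bonds change the electronic energy at B3LYP-D3(BJ)/def2-SVP in the gas phase is 26.0 kcal/mol below the complex of the two partners, with C7-C3 at 1.58 Å (bond order 0.93), C6-O1 at 1.39 Å (0.99).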